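`C[C:3]1=[CH:2][C@@H:1](C2OCCO2)[O:4]1`

A: Take the four-membered ring of the reactant: O4, C1, C2 and C3. C3 carries a methyl group, C2 carries a hydrogen, and C1 carries a hydrogen and a dioxolane ring, attached through the dioxolane carbon between its two oxygens.

B: Are the reacting atoms the ring atoms themselves, with both substituents as onlookers?

A: Yes, here is the reaction as drawn: `C[C:3]1=[CH:2][C@@H:1](C2OCCO2)[O:4]1>>C[C:3](/[CH:2]=[CH:1]\C1OCCO1)=[O:4]`.

B: Which bond goes?

A: O4-C1 breaks. That is the one bond lost, and no new bond forms between atoms that were apart. O4 has two ring neighbours in the reactant, C1 and C3, and in the product it is bonded to C3 alone.

B: And the double bond of the ring, between C3 and C2?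

A: C3-C2 drops to a single bond. C2-C1 rises to a double bond, and O4-C3 rises to a double bond, which leaves a ketone at C3 with the methyl group still on it.

B: What becomes of C1, a stereocentre in the reactant?

A: In the product C1 is an alkene carbon with its hydrogen and the dioxolane ring. The C2-C1 double bond is drawn cis, with C3 and the dioxolane ring on the same side.

B: Does the dioxolane ring take part?

A: Its atoms carry no labels and it stays intact from reactant to product.

B: Then the product is an open chain?

A: Yes: the four-membered ring is gone, and the chain runs from the methyl group through C3, C2 and C1 to the dioxolane ring.

B: How high is the climb to open that ring?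

A: Energies are electronic, at B3LYP-D3(BJ)/def2-SVP; the barrier is counted from the minimum at the reactant end of the path; each number in a solvent rests on single points at the gas-phase geometries and is set against the gas phase; 0.5 kcal/mol or less counts as about the same. The calculation finds a barrier of 27.3 kcal/mol in the gas phase for the opening of the four-membered ring.

B: For acetonitrile, the conductor-like model lowers the barrier by 0.8 kcal/mol; SMD lowers it by 0.6 kcal/mol.

A: For toluene, the conductor-like model lowers the barrier by 0.4 kcal/mol; SMD lowers it by 0.3 kcal/mol: both count as about the same as in the gas phase.

B: In the conductor-like model the barrier comes out about the same in acetonitrile and in toluene: 0.4 kcal/mol apart.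

A: The charges are IAO charges.

B: The labelled atoms are the ring atoms of the reactant as drawn, O4, C1, C2 and C3, and at them O4-C1 breaks, C3-C2 drops to a single bond, and C2-C1 and O4-C3 each rise to a double bond.

A: At the transition state the labelled atoms bear 0.15 e more charge, signs aside, than at the reactant end of the path. Of every 100 steps computed alike whose labelled atoms bear over 0.10 e more charge, signs aside, at the transition state, acetonitrile in the conductor-like model lowers the barrier in 64, leaves it about the same in 21 and raises it in 15: this step is one of the 64 with the lower barrier; in SMD acetonitrile lowers this step's barrier.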